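We stand at the reactant end of the path, every bond still as drawn, and we write the whole step on the board: `Fc1c[c:5]2c(cc1-c1ccc(C(F)(F)F)cc1)[c:9]([C:2](=[O:6])[O-:10])[n:8][o:7]2>>[O:6]=[C:2]=[O:10].Fc1c[c:5]([O-:7])c([C:9]#[N:8])cc1-c1ccc(C(F)(F)F)cc1`. As drawn, from left to right, this step is a Kemp decarboxylation, in which a 1,2-benzisoxazole-3-carboxylate loses carbon dioxide as the N-O bond breaks, drawn as one step.

Let us take the left side slowly. The anion `[O:6]=[C:2]([O-:10])[c:9]1[n:8][o:7][c:5]2cc(F)c(-c3ccc(C(F)(F)F)cc3)cc12` has a five-membered ring fused to a benzene ring, and the benzene ring bears a fluorine and a second aryl ring with a trifluoromethyl group on it. Walking round that fused ring, we meet C9, N8, O7, C5 and one carbon without a label. C9 carries the carboxylate group: C2 with its two oxygens, O6 and O10, and the negative charge drawn on O10.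

Now the right side. C2, O6 and O10 leave as `[O:6]=[C:2]=[O:10]`. The other product, `[N:8]#[C:9]c1cc(-c2ccc(C(F)(F)F)cc2)c(F)c[c:5]1[O-:7]`, has C9 and N8 as its cyano group, and O7 stays on C5 as an oxygen with the negative charge drawn on it. Reading the two sides against each other, we see two bonds break: C2-C9 and N8-O7. One anion goes in; one anion and one neutral molecule come out.

We fix our terms now, ahead of the walk along the path. Here the level is B3LYP-D3(BJ)/ma-def2-SVP (with p functions on hydrogen) in a conductor-like polarizable continuum model of acetonitrile, energies are told in electronic energy and a barrier is measured from the minimum at the reactant end of the path, save where something else is named; the geometries were optimised in that medium too. The bond orders are of Wiberg's kind, in the IAO basis. The path runs in one stage.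

We put our eye on C2 and C9, then on N8 and O7, the atoms of the two bonds that break. Once 49% of the stretch of the path in which the bonds change lies behind, the electronic energy at B3LYP-D3(BJ)/ma-def2-SVP (with p functions on hydrogen) in a conductor-like polarizable continuum model of acetonitrile has come to 18.3 kcal/mol above the minimum at the reactant end of the path; C2-C9 measures 1.75 Å (bond order 0.57), N8-O7 measures 2.06 Å (0.42).

Where does the transition state lie? 54% of the stretch of the path in which the bonds change lies before the transition state. At the transition state the two breaking bonds stand, on average, at 54% of their change in bond order; under 40% counts as early and over 60% as late, so it is central; the per cent of the stretch measures something else, the place on the way.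

How high does the path go? The climb comes out as an 18.6 kcal/mol barrier at B3LYP-D3(BJ)/ma-def2-SVP (with p functions on hydrogen) in a conductor-like polarizable continuum model of acetonitrile, in electronic energy, above the minimum at the reactant end of the path. Beside it the calculation has a 26.3 kcal/mol barrier at ωB97M-V/def2-TZVP//B3LYP-D3(BJ)/ma-def2-SVP (with p functions on hydrogen) in a conductor-like polarizable continuum model of acetonitrile, in electronic energy, above the minimum at the reactant end of the path.

Two bonds break in this step, and that leaves their timing to settle. Do C2-C9 and N8-O7 change together or one after the other? Along the path N8-O7 changes before C2-C9. In figures, N8-O7 reaches half of its change at 42% of the stretch of the path in which the bonds change, and C2-C9 reaches half of its change at 58% of that stretch.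

And which of the two stands further along at the saddle point itself? At the transition state, N8-O7 is further along than C2-C9.

Now we cross to the other side of the transition state. Once more the atoms to watch are C2 and C9, N8 and O7. Once 97% of the stretch of the path in which the bonds change lies behind, the electronic energy at B3LYP-D3(BJ)/ma-def2-SVP (with p functions on hydrogen) in a conductor-like polarizable continuum model of acetonitrile has come to 2.1 kcal/mol above the minimum at the reactant end of the path; C2-C9 measures 2.26 Å (bond order 0.08), N8-O7 measures 2.49 Å (0.04). At 97% of that stretch the path is not yet at its end: the energy there lies 30.9 kcal/mol above the minimum at the product end of the path. The step as a whole carries a -28.8 kcal/mol reaction energy at B3LYP-D3(BJ)/ma-def2-SVP (with p functions on hydrogen) in a conductor-like polarizable continuum model of acetonitrile, in electronic energy, between the minima at the two ends of the path.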